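`Clc1ccc([CH:8]=[N+:5]=[N-:1])cc1.C[C:9]#[C:7]C=O`

Two bonds have to be made, C8-C9 and N1-C7, in `Clc1ccc([CH:8]=[N+:5]=[N-:1])cc1.C[C:9]#[C:7]C=O>>C[C:9]1=[C:7](C=O)[N:1]=[N:5][C@@H:8]1c1ccc(Cl)cc1`. None is drawn as lost outright: C8-N5 drops to a single bond, and C9-C7, triple in the reactant, is drawn double in the product. C8 carries the chlorophenyl ring, C9 the methyl group and C7 the formyl group. The new ring holds five atoms: C8, C9, C7, N1 and N5.

As drawn, from left to right, this step is a 1,3-dipolar cycloaddition of a diazo compound to an alkyne.

How high is the climb to the saddle point of this step? For the energies from here on, the level is ωB97M-V/def2-TZVP//B3LYP-D3(BJ)/def2-SVP in the gas phase, the energies are given in electronic energy and a barrier is counted from the separated molecules, unless something else is named. The calculation gives a 13.0 kcal/mol barrier at ωB97M-V/def2-TZVP//B3LYP-D3(BJ)/def2-SVP in the gas phase, in electronic energy, above the separated molecules for this step.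

Does that one saddle point keep its number as further terms join the bare energy? The first addition brings a 14.2 kcal/mol barrier at ωB97M-V/def2-TZVP//B3LYP-D3(BJ)/def2-SVP in the gas phase, in electronic energy with zero-point energy, above the separated molecules. The next brings a 13.7 kcal/mol barrier at ωB97M-V/def2-TZVP//B3LYP-D3(BJ)/def2-SVP in the gas phase, in enthalpy, above the separated molecules. Then the count moves on to a 27.1 kcal/mol barrier at ωB97M-V/def2-TZVP//B3LYP-D3(BJ)/def2-SVP in the gas phase, in free energy (harmonic, 1 atm), above the separated molecules. Seen as a shift, the barrier, counted from the separated molecules, rises by 14.1 kcal/mol when free energy (harmonic, 1 atm) takes the place of electronic energy at B3LYP-D3(BJ)/def2-SVP in the gas phase. Another treatment of the vibrations gives a 27.8 kcal/mol barrier at ωB97M-V/def2-TZVP//B3LYP-D3(BJ)/def2-SVP in the gas phase, in free energy (low modes after Grimme, 1 atm), above the separated molecules.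

The standard state of a free energy for dissolved species is the fixed concentration or pressure to which each species is referred. Changing that reference brings a 25.2 kcal/mol barrier at ωB97M-V/def2-TZVP//B3LYP-D3(BJ)/def2-SVP in the gas phase, in free energy (harmonic, 1 M), above the separated molecules. The other treatment of the vibrations then brings a 25.9 kcal/mol barrier at ωB97M-V/def2-TZVP//B3LYP-D3(BJ)/def2-SVP in the gas phase, in free energy (low modes after Grimme, 1 M), above the separated molecules.

What do other levels make of the same geometries? For the electronic energy, the barrier in electronic energy above the separated molecules in the gas phase, always with the saddle point and the minima on both sides as optimised at B3LYP-D3(BJ)/def2-SVP, comes to 10.0 kcal/mol at B3LYP-D3(BJ)/def2-SVP, 8.1 kcal/mol at B3LYP-D3(BJ)/6-31G(d), 12.6 kcal/mol at M06-2X/6-311+G(d,p), 12.1 kcal/mol at M06-2X/6-31G(d) and 13.0 kcal/mol at ωB97M-V/def2-TZVP. Set against the level of the geometry itself, in electronic energy in the gas phase, the change from B3LYP-D3(BJ)/def2-SVP to B3LYP-D3(BJ)/6-31G(d)//B3LYP-D3(BJ)/def2-SVP lowers the barrier, counted from the separated molecules, by 1.9 kcal/mol. Likewise, in electronic energy in the gas phase, the change from B3LYP-D3(BJ)/def2-SVP to M06-2X/6-31G(d)//B3LYP-D3(BJ)/def2-SVP raises the barrier, counted from the separated molecules, by 2.1 kcal/mol. The remaining comparison is of the same form: in electronic energy in the gas phase, the change from B3LYP-D3(BJ)/def2-SVP to M06-2X/6-311+G(d,p)//B3LYP-D3(BJ)/def2-SVP raises the barrier, counted from the separated molecules, by 2.6 kcal/mol.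

What does a surrounding continuum do to the saddle point? To begin with, going from the gas phase to a conductor-like polarizable continuum model of acetonitrile at B3LYP-D3(BJ)/def2-SVP, in electronic energy, moves the barrier, counted from the separated molecules, by 0.5 kcal/mol: the two values count as about the same. Next, going from the gas phase to the SMD (solvation model based on density) continuum model of acetonitrile at B3LYP-D3(BJ)/def2-SVP, in electronic energy, moves the barrier, counted from the separated molecules, by 0.1 kcal/mol: the two values count as about the same. The third comparison is this: going from the gas phase to a conductor-like polarizable continuum model of toluene at B3LYP-D3(BJ)/def2-SVP, in electronic energy, moves the barrier, counted from the separated molecules, by 0.1 kcal/mol: the two values count as about the same. Finally, going from the gas phase to the SMD (solvation model based on density) continuum model of toluene at B3LYP-D3(BJ)/def2-SVP, in electronic energy, moves the barrier, counted from the separated molecules, by 0.6 kcal/mol: the two values count as about the same.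

Where does the step lead, once the ring is closed?

The step has a -46.1 kcal/mol reaction energy at ωB97M-V/def2-TZVP//B3LYP-D3(BJ)/def2-SVP in the gas phase, in electronic energy, between the minima at the two ends of the path.

The path shows a -38.8 kcal/mol reaction energy at B3LYP-D3(BJ)/def2-SVP in the gas phase, in electronic energy, between the minima at the two ends of the path.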